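`[CoH:6]<-1(<-[C-:4]#[O+])(<-[C-]#[O+])(<-[C-:3]#[O+])<-[CH:2](C[C@H](O)C[C@@H]2[C@]3(C)[C@H](C(CCC3)(C)C)CC=C2C)=[CH2:5]1`

A: The organic partner is a terminal alkene, held side-on on cobalt through C2 and C5; its chain carries a secondary alcohol and ends in a decalin unit with methyl groups and a ring alkene. Here is the alkene complex of the cobalt hydride: `[CoH:6]<-1(<-[C-:4]#[O+])(<-[C-]#[O+])(<-[C-:3]#[O+])<-[CH:2](C[C@H](O)C[C@@H]2[C@]3(C)[C@H](C(CCC3)(C)C)CC=C2C)=[CH2:5]1>>[Co:6](<-[C-]#[O+])(<-[C-:3]#[O+])(<-[C-:4]#[O+])[C@H:2](C[C@@H](C[C@@H]1[C@]2(CCCC(C)(C)[C@@H]2CC=C1C)C)O)[CH3:5]`

B: What sits on the metal?

A: The ligands of Co6 at the start include three carbon monoxide ligands. H6 is also bonded to Co6.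

B: How do I read the drawing?

A: An arrow in the drawing shows a ligand atom that lends electrons to the metal, and arrows from neighbouring carbons stand together for one side-on hold.

B: And what happens in the step?

A: The step is a hydride shift from cobalt to the end carbon of a bound alkene. C5-H6 forms while Co6-H6 and Co6-C5 turn into an agostic contact.

B: What about the method?

A: The neural network potential OrbMol v2 produced both energies and geometries; OrbMol v2 aims to copy ωB97M-V/def2-TZVPD, and a small network trained at that level on similar steps corrected geometries and energies alike. The complex was computed as a singlet at all three points. One arrangement of the ligands was computed.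

B: The forecaster saw the drawing, the kind of step, the method and a note on the starting form, and no number. The forecaster judged that the carbonyls drew electron density from the metal, leaving the hydride only modestly hydridic, yet it took the Co6-H6 bond as weak. It reasoned that little reorganisation was needed and that H6 would slip onto C5 along a short path, with the carbonyl at C3 weakening Co6-H6 further. It expected the substituted carbon C2 to stay on cobalt, with the bicyclic part and its hydroxyl group too far off to add more than a small steric penalty. It judged the product electron-short, though it reasoned that the new methyl group or a neighbouring carbon-hydrogen bond could give some electron density back to the metal. It weighed the exchange of a metal-hydrogen bond and a pi bond for a carbon-hydrogen bond and a metal-carbon bond as favourable, with the gain limited by the secondary alkyl. It expected a low barrier, a mildly downhill step and an early saddle point, with Co6-H6 only slightly stretched and C5-H6 still long.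

A: Barriers count from the first minimum, as gas-phase electronic energy. The path crosses a saddle point 1.5 kcal/mol above the start. The barrier comes from one initial conformer. The end lies 3.6 kcal/mol below the start.

B: How did the forecast fare on these energies?

A: On the barrier the forecaster named 5.0 kcal/mol, which is 3.5 kcal/mol too high. The guess for the end minus the start, -6.0 kcal/mol, ended up 2.4 kcal/mol too low.

B: How firm are the energies themselves?

A: In one direction, forward or back, the barrier is near the error of the method. Zero-point energy is missing from the electronic energies, while a hydrogen moves in this step.

B: And how does the geometry run?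

A: The alkene starts lined up with the bond from Co6 to H6. C5-H6 is 1.66 Å at the top of the barrier and 1.20 Å in the final form. Co6-H6 passes from 1.48 Å in the starting form to 1.49 Å at the top of the barrier and to 1.67 Å in the final form. Co6-C5 is 2.21 Å in the starting form, 2.14 Å at the top of the barrier and 2.17 Å in the final form. In the starting form C2-C5 is 1.36 Å, at the top of the barrier 1.39 Å, in the final form 1.48 Å. Co6-C2 is 2.12 Å at the top of the barrier and 1.99 Å in the final form.

B: What of the carbonyls?

A: At the start C3 stands opposite H6 on Co6, and at the end it still stands opposite H6. At the top of the barrier Co6-C3 comes to 1.78 Å; it is 1.79 Å in the starting form and 1.73 Å in the final form. At the top of the barrier Co6-C4 measures 1.81 Å; it is 1.79 Å in the starting form and 1.84 Å in the final form.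

B: What does the final form look like?

A: In the drawing, C2 is a secondary alkyl carbon bonded to Co6 and C5 has become a methyl group. At the end H6 and C5 are held by Co6 in an agostic contact that is not drawn.

B: And the forecast lengths?

A: On C5-H6 at the saddle the forecaster offered 1.70 Å, which is 0.04 Å too long. On Co6-H6 at the transition state the forecaster named 1.54 Å, which is 0.05 Å too long.

B: What lies outside this step?

A: No other reactive group of the molecule was tested. The other steps of the cycle were not computed. Which carbon ends on cobalt was set by the drawing and not found by the calculation.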